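Which barriers and which transition states do the four cycloaddition paths of `C=CC(=C)C` with `C/N=C/c1ccncc1` have?

Start with the groups at the reacting atoms. In the diene `C[C:6]([CH:3]=[CH2:8])=[CH2:2]`, C6 carries a methyl group and is bonded to the terminal methylene C2, while C3 is bonded to the terminal methylene C8. In the imine `C/[N:7]=[CH:4]/c1ccncc1`, the carbon C4 carries the pyridine ring and the nitrogen N7 carries a methyl group.

The two molecules can pair in two ways. In the meta pairing C2-C4 and C8-N7 form, as in the endo meta path `C[C:6]([CH:3]=[CH2:8])=[CH2:2].C/[N:7]=[CH:4]/c1ccncc1>>C[C:6]1=[CH:3][CH2:8][N:7](C)[C@@H:4](c2ccncc2)[CH2:2]1`. In the para pairing C8-C4 and C2-N7 form, as in the endo para path `C[C:6]([CH:3]=[CH2:8])=[CH2:2].C/[N:7]=[CH:4]/c1ccncc1>>C[C:6]1=[CH:3][CH2:8][C@@H:4](c2ccncc2)[N:7](C)[CH2:2]1`. Each pairing goes by two names, endo and exo, and the two members of a pairing make the same bonds. The endo meta path leads to `C[C:6]1=[CH:3][CH2:8][N:7](C)[C@@H:4](c2ccncc2)[CH2:2]1`, the exo meta path to `C[C:6]1=[CH:3][CH2:8][N:7](C)[C@H:4](c2ccncc2)[CH2:2]1`, the endo para path to `C[C:6]1=[CH:3][CH2:8][C@@H:4](c2ccncc2)[N:7](C)[CH2:2]1` and the exo para path to `C[C:6]1=[CH:3][CH2:8][C@H:4](c2ccncc2)[N:7](C)[CH2:2]1`. Within each pairing the endo and exo products are drawn as mirror images, but the hand shown is arbitrary, and each path gives both enantiomers. In every path C4-N7 drops to a single bond, C2-C6 drops to a single bond, C3-C8 drops to a single bond and C6-C3 rises to a double bond. At each transition state the reacting atoms form a ring of six atoms.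

From the structures one would expect polarity to set the regiochemistry. The forecaster reasoned that the methyl group on C6 would enlarge the nucleophilic character of the neighbouring terminus C2. The forecaster reasoned that C4 would be the electrophilic end of the imine and that N7 would be its electron-rich end. The forecaster expected that the meta pairing would match these ends and that the para pairing would be a mismatch. The forecaster judged that an endo pyridine ring should give only weak overlap and that the exo arrangement should keep the ring clear. The forecaster expected that exo would have the lower barrier within each pairing and that the gap between the pairings would exceed the gap between exo and endo.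

Unless something else is named, barriers are counted from the separated molecules and given in electronic energy, in the gas phase, at ωB97M-V/def2-TZVP//B3LYP-D3(BJ)/def2-SVP. The blind forecast that the barriers would rise in the order the exo meta path, the endo meta path, the exo para path and the endo para path holds as far as the calculation tells them apart: in rising order of the barrier in electronic energy above the separated molecules at ωB97M-V/def2-TZVP//B3LYP-D3(BJ)/def2-SVP in the gas phase: the exo meta path, 23.2 kcal/mol, and the endo meta path, 23.4 kcal/mol, and the exo para path, 24.0 kcal/mol, about the same; the endo para path, 26.1 kcal/mol.

Between the two meta paths, the barrier in electronic energy above the separated molecules at ωB97M-V/def2-TZVP//B3LYP-D3(BJ)/def2-SVP in the gas phase of the endo meta path and that of the exo meta path lie 0.2 kcal/mol apart, which counts as about the same. The exo meta path and the endo meta path lie too close to name a winner. Turning to the exo para path, the barrier in electronic energy above the separated molecules at ωB97M-V/def2-TZVP//B3LYP-D3(BJ)/def2-SVP in the gas phase of the exo para path and that of the exo meta path lie 0.8 kcal/mol apart, which counts as about the same. For the endo para path, the barrier in electronic energy above the separated molecules at ωB97M-V/def2-TZVP//B3LYP-D3(BJ)/def2-SVP in the gas phase of the endo para path lies 2.9 kcal/mol above that of the exo meta path.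

The next question concerns the forming bonds at each transition state, and here the bond orders are of Wiberg's kind, in the IAO basis, at B3LYP-D3(BJ)/def2-SVP. Take the exo meta path: C2-C4 has made 20% of its change in bond order at the transition state of the exo meta path, and C8-N7 has made 54% of its change in bond order. On the endo meta path, C2-C4 has made 30% of its change in bond order at the transition state of the endo meta path, and C8-N7 has made 51% of its change in bond order. On the exo para path, C8-C4 has made 20% of its change in bond order at the transition state of the exo para path, and C2-N7 has made 54% of its change in bond order. On the endo para path, C8-C4 has made 33% of its change in bond order at the transition state of the endo para path, and C2-N7 has made 49% of its change in bond order. Over both bonds of the meta pairing, the two forming bonds have made 37% of their change in bond order on average at the transition state of the exo meta path, and the two forming bonds have made 41% of their change in bond order on average at the transition state of the endo meta path.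

As for the place of each saddle point along its path, the transition state of the exo meta path is early, and the transition state of the exo para path is early. For the endo members, the transition state of the endo meta path is central, and the transition state of the endo para path is central. Setting the four side by side, the calculation has, in rising order of the synchronicity at the transition state: the exo meta path, 0.53, and the exo para path, 0.54, about the same; the endo meta path, 0.74; the endo para path, 0.81.

For the products, in rising order of the reaction energy in electronic energy between the separate, relaxed molecules of the two sides at ωB97M-V/def2-TZVP//B3LYP-D3(BJ)/def2-SVP in the gas phase: the endo meta path, -33.4 kcal/mol, and the exo meta path, -33.4 kcal/mol, and the endo para path, -33.3 kcal/mol, and the exo para path, -33.3 kcal/mol, about the same.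

Last come a barrier of 16.1 kcal/mol in electronic energy above the separated molecules at B3LYP-D3(BJ)/def2-SVP in the gas phase on the exo meta path and a barrier of 17.0 kcal/mol in electronic energy above the separated molecules at B3LYP-D3(BJ)/def2-SVP in the gas phase on the endo meta path. Beside them stand a barrier of 16.4 kcal/mol in electronic energy above the separated molecules at B3LYP-D3(BJ)/def2-SVP in the gas phase on the exo para path and a barrier of 19.4 kcal/mol in electronic energy above the separated molecules at B3LYP-D3(BJ)/def2-SVP in the gas phase on the endo para path.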